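`C[C:5]#[N+:2][N-:8]/[CH:4]=[N:7]/c1cccc(Cl)c1`

One bond has to be made, C5-N7, and no bond has to be broken outright in `C[C:5]#[N+:2][N-:8]/[CH:4]=[N:7]/c1cccc(Cl)c1>>C[c:5]1[n:2][n:8][cH:4][n:7]1-c1cccc(Cl)c1`. The step drawn here, read from left to right, is a ring closure of an N-imidoyl nitrile imine to a 4H-1,2,4-triazole. Before trusting any energy, look at what the drawing commits us to. C5 carries the methyl group and is drawn triply bonded to N2, which bears a formal positive charge. N8 bears the formal negative charge and is joined to C4, and C4 is double-bonded to N7, which holds the chlorophenyl group. The chain C5, N2, N8, C4, N7 therefore has its two ends joined in the new bond. The product is drawn with a five-membered ring holding three nitrogen atoms. Three other bonds need watching: C5-N2 is drawn triple on the left, C4-N7 double and N8-C4 single, and on the right all three lie in the ring.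

What has to be known, then? How close must the two ends come at the saddle point? The optimised structure has C5-N7 at 2.46 Å at the transition state, and the finished ring has C5-N7 at 1.39 Å at the product end of the path. Bonding needs a measure of its own: the charges are IAO charges and the bond orders are of Wiberg's kind, in the IAO basis, at B3LYP-D3(BJ)/def2-SVP. How much of the new bond exists at the saddle point? The structure there shows C5-N7 with a bond order of 0.18 at the transition state. C5-N7 has made 11% of its change in bond order. And what of the three bonds already present? The same structure has C5-N2 with a bond order of 2.30, C4-N7 with a bond order of 1.62 and N8-C4 with a bond order of 1.27. Where does that place the saddle point between the two ends, and is there any stop along the way? The saddle point is early, and the path runs in one stage.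

Has charge shifted on the two atoms that are joining? The calculation has a charge of 0.11 e on C5 at the reactant end of the path and a charge of 0.18 e on C5 at the transition state. For the other end of the new bond, the pair is a charge of -0.36 e on N7 at the reactant end of the path and a charge of -0.35 e on N7 at the transition state.

Only now comes the question of height, and a convention has to be fixed for it: what follows is electronic energy at ωB97M-V/def2-TZVP on geometries from B3LYP-D3(BJ)/def2-SVP in the gas phase, with each barrier counted from the reactant at its lowest located minimum, wherever nothing else is named. Does the barrier rest on one choice of method? Keeping the structures of the saddle point and of the minima on both sides as B3LYP-D3(BJ)/def2-SVP gave them, the barrier in electronic energy above the reactant at its lowest located minimum in the gas phase is 6.1 kcal/mol at B3LYP-D3(BJ)/def2-SVP, 5.1 kcal/mol at B3LYP-D3(BJ)/6-31G(d), 5.4 kcal/mol at ωB97X-D/6-311+G(d,p), 6.1 kcal/mol at ωB97X-D/def2-SVP and 4.7 kcal/mol at ωB97M-V/def2-TZVP. Does it rest on the gas phase? Going from the gas phase to the SMD (solvation model based on density) continuum model of acetonitrile at B3LYP-D3(BJ)/def2-SVP, in electronic energy, moves the barrier, counted from the reactant at its lowest located minimum, by 1.0 kcal/mol: the two values count as about the same. And where does the step end? The ring closure comes out with a reaction energy that comes to -55.6 kcal/mol in electronic energy between the reactant and the product, each at its lowest located minimum at ωB97M-V/def2-TZVP//B3LYP-D3(BJ)/def2-SVP in the gas phase.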